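`Br[C:3]#[N+:7][O-:1].O=C1CC[CH:5]=[C:6]1Br`

Two bonds form and none breaks as drawn: C3-C6 joins the nitrile oxide carbon to the bromine-bearing alkene carbon of the enone, and O1-C5 joins the nitrile oxide oxygen to the other alkene carbon. In the same step C3-N7 drops to a double bond and C6-C5 drops to a single bond. The whole change is written `Br[C:3]#[N+:7][O-:1].O=C1CC[CH:5]=[C:6]1Br>>O=C1CC[C@H:5]2[O:1][N:7]=[C:3](Br)[C@@:6]12Br`.

The first molecule, `Br[C:3]#[N+:7][O-:1]`, is bromonitrile oxide: a chain of O1, N7 and C3, with the formal negative charge on O1, the formal positive charge on N7 and a bromine atom on C3. The second molecule, `O=C1CCC=C1Br`, is a cyclopentenone, a ring of five carbon atoms. In its labelled form, `O=C1CC[CH:5]=[C:6]1Br`, the ring runs from the carbonyl carbon through two methylene groups to C5, which carries one hydrogen, and then to C6, which carries bromine and closes the ring at the carbonyl carbon. The carbonyl group therefore sits next to C6, and a methylene group sits next to C5.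

The product, `O=C1CC[C@H:5]2[O:1][N:7]=[C:3](Br)[C@@:6]12Br`, has two rings of five atoms that share one bond. The new ring holds one oxygen, one nitrogen and three carbons. Its atoms run O1, N7, C3, C6, C5 and back to O1. The bromine of the nitrile oxide stays on C3, which is doubly bonded to N7. The bromine of the enone stays on C6, which is now a quaternary carbon bonded to bromine, C3, C5 and the carbonyl carbon. C5 keeps its hydrogen and its methylene neighbour and bears O1. The carbonyl group and the two methylene groups stay as they were in the carbocycle, and C5 and C6, the two shared atoms, are drawn as stereocentres.

This reaction's class has a card, which rests on 34 reactions of our own computing; each is, as drawn, a 1,3-dipolar cycloaddition of a nitrile oxide to an alkene, and has a path that joins its two ends; all of them pair a nitrile oxide with a cyclic enone, and have 10 to 12 non-hydrogen atoms in all. A barrier counts from the separated molecules; all energies are electronic, at ωB97M-V/def2-TZVP//B3LYP-D3(BJ)/def2-SVP in the gas phase. The card's barriers have a median of 12.2 kcal/mol; eight of ten lie between 8.8 kcal/mol and 15.0 kcal/mol. With each member left out in turn, the median of the others misses its barrier by 2.3 kcal/mol on the mean and comes within two kcal/mol for 41% of them. Made without this reaction, the estimate is 12.3 kcal/mol. The calculation gives a barrier of 9.6 kcal/mol. Against the card's middle eight tenths this barrier lies inside the span. At 2.7 kcal/mol too high, the estimate's miss is about as large as the card's mean error of 2.3 kcal/mol. At the saddle point, C3-C6 measures 2.11 Å to 2.26 Å in eight of ten of the card's reactions, 2.21 Å by the card's estimate and 2.26 Å in the calculation; O1-C5 measures 2.16 Å to 2.56 Å in eight of ten of the card's reactions, 2.31 Å by the card's estimate and 2.22 Å in the calculation. As judged by how far its bonds have changed, the saddle point is early.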